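The reactant `C[CH:7](N)[NH:5][C:9](N)=O` carries its reacting atoms in a short chain. C7 bears a methyl group, an amino group, the hydrogen H7 and the nitrogen N5. N5 in turn carries one hydrogen and is bonded to the carbonyl carbon C9, which holds the oxygen and a second amino group. The products are `[H]/[N:5]=[C:7](\C)N` and `N[CH:9]=O`. Reading one side against the other, H7 leaves C7 and ends on C9, so C7-H7 breaks and C9-H7 forms. N5-C9 breaks, which separates the two fragments. C7-N5, drawn single in the reactant, rises to a double bond in the amidine product. The atoms C7, H7, C9 and N5 close a ring of four atoms at the transition state.

The drawn structures leave several things open. Where along the path does the transition state lie? How high is it? Does the hydrogen leave C7 as it arrives at C9, or is one event separate from the other? And where does the cleavage of the nitrogen-carbonyl link stand relative to the hydrogen shift?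

Two conventions are needed for what comes next: charges are IAO charges and bond orders are Wiberg bond orders in the IAO basis. As for the energies, the level is B3LYP-D3(BJ)/def2-SVP in the gas phase and the energies are given in electronic energy, unless something else is named; a barrier is counted from the minimum at the reactant end of the path.

The place to look is the top of the profile, and there the position of H7 between its two carbons and the state of the link between N5 and C9. In the calculation, at 36% of the stretch of the path in which the bonds change the electronic energy at B3LYP-D3(BJ)/def2-SVP in the gas phase is 77.4 kcal/mol above the minimum at the reactant end of the path, with C9-H7 at 1.38 Å (bond order 0.50), C7-H7 at 1.64 Å (0.28), N5-C9 at 1.53 Å (0.81). This point is the saddle point itself, and the climb to it comes out as a 77.4 kcal/mol barrier in electronic energy above the minimum at the reactant end of the path at B3LYP-D3(BJ)/def2-SVP in the gas phase. A single-point evaluation on the same geometry yields a 78.7 kcal/mol barrier in electronic energy above the minimum at the reactant end of the path at ωB97M-V/def2-TZVP//B3LYP-D3(BJ)/def2-SVP in the gas phase. Regarding its character, judged by how far the bond changes have come, the transition state is central.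

The relation of the hydrogen shift to the fragmentation can be asked of the saddle point and of the whole path. For the saddle point, C9-H7 is further along than N5-C9 at the transition state, and at the transition state, C7-H7 is further along than N5-C9. Over the whole course, along the path N5-C9 lags behind C9-H7. The computed profile has no intermediate: the path has a single stage.

What remains to inspect is the product end of the stretch. The matter of interest there is the separation of N5 from C9 once H7 has settled on the carbonyl carbon. The computed path shows that at 98% of the stretch of the path in which the bonds change the electronic energy at B3LYP-D3(BJ)/def2-SVP in the gas phase is 42.0 kcal/mol above the minimum at the reactant end of the path, with C9-H7 at 1.12 Å (bond order 0.88), C7-H7 at 2.33 Å (0.00), N5-C9 at 2.03 Å (0.24).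

The last open question concerns the two bonds to H7 alone, the one given up at C7 and the one made at C9, and the calculation settles only their course over the path: along the path C7-H7 and C9-H7 change together.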